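`C[C:1]#[N+:4][CH2-:8].C[C:9](C1OCCO1)=[CH2:6]>>C[C:1]1=[N:4][CH2:8][CH2:6][C@:9]1(C)C1OCCO1`

`C[C:1]#[N+:4][CH2-:8].C[C:9](CC#N)=[CH2:6]>>C[C:1]1=[N:4][CH2:8][CH2:6][C@@:9]1(C)CC#N`

The pair shown is made of two reactions of a single class: each time, from left to right as drawn, a 1,3-dipolar cycloaddition of a nitrile ylide to an alkene.

The 1,3-dioxolan-2-yl member and the cyanomethyl member start from the same nitrile ylide, `C[C:1]#[N+:4][CH2-:8]`, with its methyl-bearing carbon C1, its nitrogen N4 and its methylene end C8. Beside it stands an alkene with a methylene end C6 and a substituted carbon C9: `C[C:9](C1OCCO1)=[CH2:6]` in the 1,3-dioxolan-2-yl member, `C[C:9](CC#N)=[CH2:6]` in the cyanomethyl member. The right-hand side is one neutral molecule in each reaction: `C[C:1]1=[N:4][CH2:8][CH2:6][C@:9]1(C)C1OCCO1` for the 1,3-dioxolan-2-yl member, `C[C:1]1=[N:4][CH2:8][CH2:6][C@@:9]1(C)CC#N` for the cyanomethyl member. Two new bonds appear there: C1-C9 forms and C8-C6 forms. C9-C6 drops to a single bond. The carbon-nitrogen triple bond of the ylide is drawn as a double bond on the right, and the formal charges are gone. The new ring has five members, four carbons and one nitrogen. The one change between the reactions is the group on C9. The 1,3-dioxolan-2-yl member carries a dioxolane ring there, joined through the carbon between its two oxygens; the cyanomethyl member carries a methylene bearing a cyano group. On the left, C9 is an alkene carbon; on the right, it is a ring carbon bonded to C1, C6, a methyl group and the changed group. On both sides the group stands directly on C9, an atom whose bonds change.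

The reaction energies compared are electronic ones, from the single level B3LYP-D3(BJ)/def2-SVP; the four numbers rest on the structures optimised in the gas phase; reaction energies are ranked with their signs, the more negative being the lower, and not ranked at 1.0 kcal/mol or less apart; for both members the reaction energy is taken between the separate, relaxed molecules of the two sides, right-hand side less left-hand side.

For the reaction energy in the gas phase the calculation returns -73.0 kcal/mol for the 1,3-dioxolan-2-yl member and -70.4 kcal/mol for the cyanomethyl member: a difference of 2.6 kcal/mol, and the 1,3-dioxolan-2-yl member lies lower.

Taken in a conductor-like polarizable continuum model of acetonitrile, the reaction energy is -72.1 kcal/mol in the 1,3-dioxolan-2-yl member's case and -70.4 kcal/mol in the cyanomethyl member's; the two differ by 1.7 kcal/mol, with the 1,3-dioxolan-2-yl member the lower.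

The difference, the cyanomethyl member's reaction energy less the 1,3-dioxolan-2-yl member's, is what a formal exchange would cost or give: the cyanomethyl member's reaction forwards together with the 1,3-dioxolan-2-yl member's backwards.

On going from the gas phase to the conductor-like model of acetonitrile the reaction energy of the 1,3-dioxolan-2-yl member shifts by +0.9 kcal/mol, the one of the cyanomethyl member by 0.0 kcal/mol: the difference goes from +2.6 kcal/mol to +1.7 kcal/mol, a change of 0.9 kcal/mol.

For 328 counted pairs from 315 reactions of the class, 0.4 kcal/mol is the median size of a difference's change, 0.5 kcal/mol that of a reaction energy's shift; in eight pairs out of ten the change is 0.7 kcal/mol or less; a lower member can be named in the gas phase in 225 pairs: in the conductor-like model of acetonitrile the same member is lower in 216, the other in none, and the call is too close in 9; the pairs counted for the class include this pair.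

On a further pair from this class, estimate the difference in the conductor-like model of acetonitrile by the one in the gas phase; eight times out of ten the two lie within 0.7 kcal/mol; in 216 of the 225 ranked pairs the lower member stays the same; single reaction energies are shifted more, but less than twice as much: 0.5 kcal/mol against 0.4 kcal/mol in the median; agreement between the two settings is counted; the accuracy of the continuum model is a separate matter.

In this pair the difference changes by 0.9 kcal/mol, outside the rule's 0.7 kcal/mol; and the 1,3-dioxolan-2-yl member keeps the lower reaction energy from the gas phase to the conductor-like model of acetonitrile.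

How often such an estimate holds was counted on some computed cases of the class; for further cases it may hold less often.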